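`Br[C:7]#[N+:8][O-:1].c1cncc([C:9]2=[CH:4]CCC2)c1`

I start with what is drawn. On one partner, bromine sits on C7, C7 is triple-bonded to N8, and N8 carries O1. N8 is drawn with a plus sign and O1 with a minus sign. On the other partner, C9 and C4 share a double bond inside a ring of five carbons. C9 carries a pyridine ring and has no hydrogen. C4 carries one hydrogen. The whole step as drawn is `Br[C:7]#[N+:8][O-:1].c1cncc([C:9]2=[CH:4]CCC2)c1>>Br[C:7]1=[N:8][O:1][C@H:4]2CCC[C@@:9]12c1cccnc1`.

As drawn, from left to right, this step is a 1,3-dipolar cycloaddition of a nitrile oxide to an alkene.

Now I read the changes off the drawing. Two bonds form: C7-C9 and O1-C4. C7-N8 drops to a double bond. C9-C4 drops to a single bond. Nothing leaves: every atom of both partners ends up in one molecule. Bromine stays on C7, and the pyridine ring stays on C9. The product holds a new ring of five atoms, O1, N8, C7, C9 and C4, and this ring shares C9-C4 with the old carbocycle. C9 ends up bound to four carbons. C4 keeps its hydrogen and gains O1. That settles the bookkeeping, and I move on to the path.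

I fix my terms now. Here the level is B3LYP-D3(BJ)/def2-SVP in the gas phase, energies are told in electronic energy and a barrier is measured from the complex of the two partners, save where something else is named. Also, by bond order is meant the Wiberg bond order in the IAO basis, by charge the IAO charge.

How long are C7-C9 and O1-C4 near the start of the stretch? 2% into the stretch of the path in which the bonds change, the electronic energy at B3LYP-D3(BJ)/def2-SVP in the gas phase stands at 7.3 kcal/mol above the complex of the two partners; C7-C9 is 2.61 Å long (bond order 0.05), O1-C4 is 2.58 Å long (0.05).

Where does the transition state lie? 29% of the stretch of the path in which the bonds change lies before the transition state.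

How high is it? The calculation gives a barrier of 11.8 kcal/mol in electronic energy above the complex of the two partners at B3LYP-D3(BJ)/def2-SVP in the gas phase. Beside it I set a barrier of 14.9 kcal/mol in electronic energy above the complex of the two partners at ωB97M-V/def2-TZVP//B3LYP-D3(BJ)/def2-SVP in the gas phase.

How far have the forming bonds come at that saddle point? The two forming bonds have made 24% of their change in bond order at the transition state, on average: by that measure (under 40% early, over 60% late) it is early; where it lies on the way, in per cent of the stretch, is another measure.

I note the shape of the path as a plain fact. Along the path the bonds change in one stage.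

I stay with the same two contacts, C7-C9 and O1-C4. What do they look like past the transition state? 76% into the stretch of the path in which the bonds change, the electronic energy at B3LYP-D3(BJ)/def2-SVP in the gas phase stands at 13.9 kcal/mol below the complex of the two partners; C7-C9 is 1.75 Å long (bond order 0.80), O1-C4 is 1.88 Å long (0.68).

At 76% of that stretch the path is not yet at its end: the energy there lies 28.1 kcal/mol above the minimum at the product end of the path. The step comes to a -42.0 kcal/mol reaction energy in electronic energy between the minima at the two ends of the path at B3LYP-D3(BJ)/def2-SVP in the gas phase. On the same geometries the more reliable ωB97M-V/def2-TZVP gives this step a reaction energy of -52.1 kcal/mol.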